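`Clc1ccc([C@@:1]23[CH:2]=[CH:6][C@@H:3]([CH:11]=[CH:8]2)[CH2:9][CH2:4]3)cc1`

Look first at what hangs on the reacting carbons. C1 is a bridgehead and carries a chlorophenyl ring, with the chlorine at the para position of that ring. C3 is the other bridgehead and carries a hydrogen. Next to C1 sit three ring carbons: C2, C8 and C4. C2 is doubly bonded to C6, and C8 is doubly bonded to C11. C6 and C11 are both bonded to C3. C4 is a methylene carbon joined to a second methylene carbon, C9, and C9 is bonded to C3. So three two-carbon bridges span C1 and C3: two alkene bridges and one saturated bridge.

The step to follow is `Clc1ccc([C@@:1]23[CH:2]=[CH:6][C@@H:3]([CH:11]=[CH:8]2)[CH2:9][CH2:4]3)cc1>>Clc1ccc(-[c:1]2[cH:2][cH:6][cH:3][cH:11][cH:8]2)cc1.[CH2:9]=[CH2:4]`. As drawn, from left to right, this step is a retro-Diels-Alder loss of an alkene from a bicyclooctadiene to an arene.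

Reading the drawing from left to right, two bonds break, C1-C4 and C3-C9, and no bond forms between atoms that were apart. C9-C4 rises to a double bond, so the saturated bridge leaves as the alkene. The two alkene bridges stay on C1 and C3 and end up in the new arene ring, which keeps the chlorophenyl ring on C1.

What should a chemist make of that before any calculation? The forecaster expected both bonds to break in a single pass over one transition state. It reasoned that the two bridgeheads would behave differently. Charge or radical character at C1 should spread into the attached chlorophenyl ring, while C3 would have no such help. The forecaster concluded that C1-C4 should go ahead of C3-C9 and that C3-C9 would catch up after the saddle point. The forecaster reasoned that the new ring should start to pay as soon as the bridge bonds stretch, and it judged that the transition state should stand central on the path. On the height of the climb, the forecaster argued that two single bonds must stretch before the new ring pays back, and it expected the aryl group on C1 to help.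

Now to the calculation. For the energies, barriers are counted from the minimum at the reactant end of the path; unless something else is named they are given in electronic energy, in the gas phase, at B3LYP-D3(BJ)/def2-SVP. For the bonds, the bond orders are of Wiberg's kind, in the IAO basis and the charges are IAO charges.

The two bonds to watch are the bridge bonds C1-C4 and C3-C9, each with its length and its bond order. What do they look like at the top of the climb? 43% into the stretch of the path in which the bonds change, the electronic energy at B3LYP-D3(BJ)/def2-SVP in the gas phase stands at 25.5 kcal/mol above the minimum at the reactant end of the path; C1-C4 is 2.16 Å long (bond order 0.44), C3-C9 is 2.02 Å long (0.52).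

How high is the climb for the whole step? The calculation's figure is a barrier of 25.5 kcal/mol in electronic energy above the minimum at the reactant end of the path at B3LYP-D3(BJ)/def2-SVP in the gas phase. Right beside it stands a barrier of 32.7 kcal/mol in electronic energy above the minimum at the reactant end of the path at ωB97M-V/def2-TZVP//B3LYP-D3(BJ)/def2-SVP in the gas phase. The blind forecast of 40.0 kcal/mol for the barrier in electronic energy above the minimum at the reactant end of the path at B3LYP-D3(BJ)/def2-SVP in the gas phase came out 14.5 kcal/mol too high.

Where along the stretch does the saddle point stand? The transition state lies at 43% of the stretch of the path in which the bonds change. The blind forecast that the transition state would be central holds: judged by how far the bond changes have come, the transition state is central. Now the shape of the whole path: the forecast that the path would run in one stage holds: the path runs in one stage.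

What about the timing of the two bridge bonds? C1-C4 is half changed at 41% of the stretch of the path in which the bonds change, and C3-C9 is half changed at 46% of that stretch. On the sequence, the blind forecast that C1-C4 would change before C3-C9 along the path stays open: the calculation does not settle it.

The same two bridge bonds stay the thing to keep an eye on, along with the energy. The next place to stop is on the other side of the top. 76% into the stretch of the path in which the bonds change, the electronic energy at B3LYP-D3(BJ)/def2-SVP in the gas phase stands at 13.5 kcal/mol above the minimum at the reactant end of the path; C1-C4 is 2.44 Å long (bond order 0.12), C3-C9 is 2.36 Å long (0.14). The point at 76% of that stretch is not the path's end: its energy stands 26.1 kcal/mol above the minimum at the product end of the path. The step has a reaction energy of -12.6 kcal/mol in electronic energy between the minima at the two ends of the path at B3LYP-D3(BJ)/def2-SVP in the gas phase.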